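For the step `[H]/N=C(\C)[N:8]=[C:6]=O.[H][H]>>[H]/N=C(\C)[NH:8][CH:6]=O`, how high is the barrier, how long are the changing bonds at the transition state, and what does that transition state look like?

The forecaster could see the structures, the bonds that change, the level and the medium, but it could see no number of the calculation. In the drawing, N8 is bonded to C6 and to the carbon that bears the imino group and the methyl group, and C6 also carries the oxygen. Dihydrogen brings Ha and Hb. C6-Ha and N8-Hb form, Hb-Ha breaks, and N8-C6 drops to a single bond. The reacting atoms form a ring of four atoms at the transition state.

The forecaster pictured dihydrogen splitting in that ring, with Ha arriving at C6 as a hydride-like atom and Hb arriving at N8 as a proton-like atom. It reasoned that C6 would be strongly electrophilic. It also reasoned that a strong, nonpolar Hb-Ha bond and poor orbital overlap would make such an addition difficult. The forecaster thought that the substituent on N8 would raise the basicity of N8 somewhat, and it thought that the same group would reduce the electrophilicity of C6 slightly, but it was mistaken on both counts, since this imidoyl group is an electron acceptor and does the reverse. It concluded that the two supposed effects should nearly cancel, and it used that balance to put a figure on the barrier.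

For the geometry, the forecaster expected Hb-Ha to be considerably stretched at the transition state and the two new bonds to be only partly formed. It thought C6-Ha would be the harder bond to make, since carbon was mistakenly taken to be the less polarizable acceptor (carbon is in fact a more polarizable element than nitrogen) and the incoming hydrogen would have to arrive against the cumulated pi system. With one bond substantially broken and two incomplete, the forecaster concluded that the transition state would be central.

Now to the calculation. The level is ωB97M-V/def2-TZVP//B3LYP-D3(BJ)/def2-SVP in the gas phase and the energies are given in electronic energy, unless something else is named; a barrier is counted from the complex of the two partners. Partner A is `[H][H]`, which bears Ha and Hb, and partner B is `[H]/N=C(\C)[N:8]=[C:6]=O`, which bears C6 and N8.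

The frontier orbitals of the two molecules come next. Partner A has the HOMO of partner A at -11.6 eV at B3LYP-D3(BJ)/def2-SVP and the LUMO of partner A at 1.9 eV at B3LYP-D3(BJ)/def2-SVP. Partner B has the HOMO of partner B at -7.7 eV at B3LYP-D3(BJ)/def2-SVP and the LUMO of partner B at -0.8 eV at B3LYP-D3(BJ)/def2-SVP. The gap from the HOMO of partner A to the LUMO of partner B at B3LYP-D3(BJ)/def2-SVP, 10.8 eV, is larger than the gap from the HOMO of partner B to the LUMO of partner A at B3LYP-D3(BJ)/def2-SVP, 9.6 eV.

That leaves the energy of reaching the saddle point, and both molecules must change shape to get there. The electronic distortion energy of partner B at B3LYP-D3(BJ)/def2-SVP in the gas phase, 29.3 kcal/mol, is larger than that of partner A, 14.5 kcal/mol. In the energy balance of the saddle point, the 14.5 kcal/mol of electronic energy to distort partner A, the 29.3 kcal/mol of electronic energy to distort partner B and the electronic interaction energy of 13.7 kcal/mol between them add up to the barrier of 57.5 kcal/mol in electronic energy above the separated molecules at B3LYP-D3(BJ)/def2-SVP in the gas phase. The answer to the first part of the question is a barrier of 58.2 kcal/mol in electronic energy above the complex of the two partners at ωB97M-V/def2-TZVP//B3LYP-D3(BJ)/def2-SVP in the gas phase, and the blind forecast of 42.0 kcal/mol for the barrier in electronic energy above the complex of the two partners at ωB97M-V/def2-TZVP//B3LYP-D3(BJ)/def2-SVP in the gas phase came out 16.2 kcal/mol too low. The step as a whole comes with a reaction energy in electronic energy between the minima at the two ends of the path at ωB97M-V/def2-TZVP//B3LYP-D3(BJ)/def2-SVP in the gas phase that comes to -29.8 kcal/mol. The path has a single stage.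

The next question is the length of the new bond at C6. For its finished state, the calculation has C6-Ha at 1.12 Å at the product end of the path. The optimised saddle point has C6-Ha at 1.51 Å at the transition state, and the forecast of 1.50 Å for C6-Ha came out 0.01 Å too short, which counts as a hit.

The bond that breaks starts from Hb-Ha at 0.76 Å at the reactant end of the path. In the optimised saddle point one finds Hb-Ha at 1.00 Å at the transition state, and the forecast of 1.02 Å for Hb-Ha came out 0.02 Å too long, which counts as a hit.

The new bond at N8 completes the set of lengths, with N8-Hb at 1.40 Å and N8-Hb at 1.02 Å at the product end of the path.

Lengths alone leave open how far each bond has come, so the third part of the question needs bond orders. By bond order is meant the Wiberg bond order in the IAO basis, by charge the IAO charge, at B3LYP-D3(BJ)/def2-SVP. The ring of the saddle point has a bond order of 0.37 for C6-Ha at the transition state, a bond order of 0.32 for N8-Hb and a bond order of 0.35 for Hb-Ha, and the bond between the two heavy atoms has a bond order of 1.48 for N8-C6.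

Charge has also moved between the molecules. Partner A has given up 0.17 e of charge at the transition state, and partner B has taken up 0.17 e of charge at the transition state. For Ha the calculation has 0.00 e on Ha at the reactant end of the path and -0.09 e on Ha at the transition state. For Hb it has 0.00 e on Hb at the reactant end of the path and 0.26 e on Hb at the transition state.

Progress bond by bond comes next. C6-Ha has made 41% of its change in bond order, and N8-Hb has made 36% of its change in bond order. Hb-Ha has made 64% of its change in bond order. At the transition state, Hb-Ha is further along than C6-Ha, and at the transition state, Hb-Ha is further along than N8-Hb. Along the path C6-Ha and N8-Hb change together, and the calculation assigns a synchronicity of 0.82 at the transition state.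

Where does the saddle point stand as a whole? The three forming and breaking bonds have made 47% of their change in bond order on average at the transition state. The blind forecast that the transition state would be central holds: the saddle point is central.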